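What changes between the two sides of this step, atom by atom?

Let us read it off the drawing, beginning with the groups at the reacting atoms. On the left stands the carbodiimide `C[N:5]=[C:1]=NCc1ccccc1`. Its central carbon is C1, with a double bond to N5. N5 bears a methyl group, and the other nitrogen on C1 bears a benzyl group. Beside it stands acetic acid `C[C:3](=[O:7])[OH:2]`. Its carboxyl group holds two oxygens on C3: O7 is the carbonyl oxygen, and O2 is the hydroxyl oxygen that carries H2. C3 also bears a methyl group. On the right stands a single molecule, `C[NH:5]/[C:1](=N/Cc1ccccc1)[O:7][C:3](C)=[O:2]`.

The step drawn here, read from left to right, is an addition of a carboxylic acid to a carbodiimide over a ring of six, giving the O-acylisourea.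

Now go through the two sides bond by bond. Two bonds form. C1-O7 is new, and it joins the carbonyl oxygen of the acid to the central carbon of the carbodiimide. N5-H2 is new as well, and it joins the acid's hydrogen to the nitrogen with the methyl group. One bond breaks: O2-H2, which held that hydrogen on the hydroxyl oxygen. N5-C1 drops to a single bond. In the part of the product that comes from the acid, O7-C3 drops to a single bond and C3-O2 rises to a double bond. O7 now links C1 and C3, and O2 is the carbonyl oxygen on the right.

Both reaction energies are taken between the separate, relaxed molecules of the two sides, the reactant side's energy being taken off the product side's; the geometries, the harmonic frequencies and the energies all come from one level, B3LYP-D3(BJ)/def2-SVP in the gas phase; throughout this class two molecules become one.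

This step's reaction energy: -23.0 kcal/mol in electronic energy, -20.1 kcal/mol with zero-point energy; the correction is +2.9 kcal/mol.

Every vibration keeps some energy even at absolute zero, its zero-point energy; where two molecules join, part of their translation and rotation turns into new vibrations, which add to the product side's zero-point energy.

Leaving the class aside and counting all 22,029 computed steps in which two molecules become one, none larger than 28 non-hydrogen atoms, +4.5 kcal/mol is the median correction, and from +3.4 kcal/mol to +5.6 kcal/mol lie four in five; where no class is known, add 4.5 kcal/mol to the electronic reaction energy and keep a margin of 1.1 kcal/mol. That count is mostly of cycloadditions, though, and a whole class of any kind can lie outside its margin.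

Set apart as this class, 49 counted steps show a median correction of +2.6 kcal/mol, with +2.4 kcal/mol to +2.9 kcal/mol for four in five; this step's own correction lies at the upper end of that range.

With the class known, add 2.6 kcal/mol to a further step's electronic reaction energy to get the one with zero-point energy, with a margin of 0.3 kcal/mol (how far that range reaches from its median); it is the correction's spread that the margin measures: how accurate the reaction energy is at this level is another matter.

On this step, by the count of molecules alone, -23.0 kcal/mol plus 4.5 kcal/mol gives -18.5 kcal/mol, 1.6 kcal/mol from the computed -20.1 kcal/mol: outside the count's margin of 1.1 kcal/mol.

By the class's median, -23.0 kcal/mol plus 2.6 kcal/mol, the estimate for this step is -20.4 kcal/mol: a gap of 0.3 kcal/mol to the computed -20.1 kcal/mol, inside the class's margin of 0.3 kcal/mol; on this step the class's rule is the closer of the two.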